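A: Two five-membered rings differ in one group. The ring `C[C@H:1]1[CH:5]=[C:9](c2ccc(F)cc2)[CH2:2][S:6]1(=O)=O` carries a 4-fluorophenyl group on C9, and the ring `CC(=O)OCC1=C[C@H](C)S(=O)(=O)C1` carries an acetoxymethyl group on that same atom.

B: Where does C9 stand relative to the atoms that react?

A: Inside the ring, bonded to C5 and C2. Here is the 4-fluorophenyl case in full: `C[C@H:1]1[CH:5]=[C:9](c2ccc(F)cc2)[CH2:2][S:6]1(=O)=O>>C/[CH:1]=[CH:5]/[C:9](c1ccc(F)cc1)=[CH2:2].O=[S:6]=O`. C1-S6 and C2-S6 break, and S6 leaves with its two oxygens. C1-C5 rises to a double bond, C9-C2 rises to a double bond, and C5-C9 drops to a single bond. The group therefore sits on an atom that keeps both its ring neighbours while its two ring bonds change order. C2 is its direct neighbour, and C1 lies two bonds away through C5.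

B: Then two questions are open. What does the swap on C9 do to the barrier? And what happens at the transition state to the bond on C2, the neighbour of C9?

A: Energies need a convention: barriers are counted from the reactant at its lowest located minimum; unless something else is named they are given in electronic energy, in the gas phase, at ωB97M-V/def2-TZVP//B3LYP-D3(BJ)/def2-SVP. In the calculation, going from the acetoxymethyl member to the 4-fluorophenyl member raises the barrier in electronic energy above the reactant at its lowest located minimum at ωB97M-V/def2-TZVP//B3LYP-D3(BJ)/def2-SVP in the gas phase by 1.7 kcal/mol, from 30.7 kcal/mol to 32.4 kcal/mol.

B: Now each transition state. The bond to ask about is C2-S6, then C1-S6.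

A: Progress and charge need a convention too: the charges are IAO charges and the bond orders are of Wiberg's kind, in the IAO basis, at B3LYP-D3(BJ)/def2-SVP. Taking the aryl case, at the transition state of the 4-fluorophenyl member, C2-S6 is less advanced than C1-S6.

B: And across the pair, for the two breaking bonds as a whole and for the atoms C1 and S6?

A: Computed for both, the two members are about the same in the mean share of their change in bond order that the two breaking bonds have made, the charge on C1 and the charge on S6, all at the transition state.

B: How evenly do the two bonds change in each member?

A: Here the pair separates: the synchronicity at the transition state of the 4-fluorophenyl member, 0.79, is smaller than that at the transition state of the acetoxymethyl member, 0.87.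

B: What about the charge on C2, the carbon beside the varied group?

A: In the optimised structures, the charge on C2 at the transition state of the 4-fluorophenyl member, -0.37 e, is more negative than that at the transition state of the acetoxymethyl member, -0.34 e.

B: Where do the two saddle points stand along the path?

A: On that question the calculation is plain: the transition state is central in both members.

B: And where does the step end?

A: It ends at `C=C(/C=C/C)c1ccc(F)cc1` or `C=C(/C=C/C)COC(C)=O`, each beside sulfur dioxide. For these end points, the reaction energy in electronic energy between the separate, relaxed molecules of the two sides at ωB97M-V/def2-TZVP//B3LYP-D3(BJ)/def2-SVP in the gas phase for the acetoxymethyl member, 17.7 kcal/mol, and that for the 4-fluorophenyl member, 18.2 kcal/mol, are about the same.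

B: Last, how do the two barriers look with the method used for the geometries?

A: With that method, the barrier in electronic energy above the reactant at its lowest located minimum at B3LYP-D3(BJ)/def2-SVP in the gas phase for the acetoxymethyl member, 16.2 kcal/mol, is lower than that for the 4-fluorophenyl member, 19.5 kcal/mol.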